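`CO[C:5]1=[CH:9][S:6][C@H:1]1C`

Which bonds between S6, C1, C5 and C9 are made and broken in `CO[C:5]1=[CH:9][S:6][C@H:1]1C>>CO/[C:5]([CH:9]=[S:6])=[CH:1]\C`? As drawn, from left to right, this step is a four-electron ring opening of a 2H-thiete.

What stands on the left? The reactant is a four-membered ring of three carbons and one sulfur. C5 bears a methoxy group and is double-bonded to C9, which bears a hydrogen and is bonded to S6. C1 is a stereocentre, bears a hydrogen and a methyl group, and links S6 to C5.

What stands on the right? The product is an open chain: a thioaldehyde whose carbon, C9, is attached to the alkene carbon C5.

Which bonds differ between the two sides? S6-C1 breaks, and no new pair of atoms is joined. S6-C9 rises to a double bond, C5-C1 rises to a double bond, and C9-C5 drops to a single bond.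

Where do the groups stand in the product? The methyl group on C1 and the methoxy group on C5 are cis across C5-C1.

The energies are electronic, in the gas phase; each reaction energy is taken between the reactant and the product, each at its lowest located minimum; both levels are run on one set of geometries, from B3LYP-D3(BJ)/def2-SVP.

For this step the calculation gives a reaction energy of -0.7 kcal/mol at M06-2X/def2-TZVP and of 0.6 kcal/mol at ωB97M-V/def2-TZVP; the shift is +1.3 kcal/mol; the reaction energy's sign turns between the two levels.

Among the 106 steps counted for this class, the median shift is +1.4 kcal/mol and eight of ten fall between +0.6 kcal/mol and +2.1 kcal/mol; this step, one of those counted, lies inside that span.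

With a further step of this class in hand, add 1.4 kcal/mol to the value at M06-2X/def2-TZVP, and the result estimates that step's reaction energy at ωB97M-V/def2-TZVP, give or take 0.8 kcal/mol, as far as that span reaches from the median; what the margin covers is the shift's spread among the counted steps, not the error of either level; the margin, 0.8 kcal/mol, is more than half of the median's 1.4 kcal/mol: the rule tells which way the reaction energy shifts rather than by how much.

Applied to this step, the rule turns -0.7 kcal/mol into 0.7 kcal/mol (plus 1.4 kcal/mol); the value computed at ωB97M-V/def2-TZVP is 0.6 kcal/mol, a gap of 0.1 kcal/mol, inside the margin; if the 1.4 kcal/mol is left out, the gap comes to 1.3 kcal/mol.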